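What happens to the bonds in the step `CS[C:8](=[S:1])[O:2][c:9]1ccccc1-c1ccccc1Cl>>CS[C:8]([S:1][c:9]1ccccc1-c1ccccc1Cl)=[O:2]`, and how high is its barrier?

C9 is a ring carbon of the aryl group and carries O2. The ring position next to C9 carries another benzene ring, and that ring bears a chlorine atom. O2 links C9 to C8, and C8 also holds S1 as a double bond and a sulfur atom with a methyl group. The step drawn here, read from left to right, is a 1,3 shift of an aryl group from oxygen to sulfur in O-aryl thiono compounds.

As drawn, C9-S1 forms and C9-O2 breaks. The atoms O2 and S1 both stay on C8: in the product O2-C8 rises to a double bond and C8-S1 drops to a single bond. The methyl-bearing sulfur and the chlorine-bearing ring stand on the drawn structures unchanged. This leaves four questions. How long are the two reacting bonds at the transition state? How far has each come? Where does that point lie between reactant and product? What happens to the charges on the two atoms that trade places on C9?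

The path starts with C9-O2 at 1.39 Å at the reactant end of the path and ends with C9-S1 at 1.79 Å at the product end of the path. The saddle point has C9-S1 at 2.32 Å and C9-O2 at 1.88 Å at the transition state, along with a single imaginary frequency of 553i cm-1. In that motion, C9-S1 makes up 28% of the stretching of the two forming and breaking bonds in the imaginary mode, and C9-O2 makes up 72% of the stretching of the two forming and breaking bonds in the imaginary mode.

By bond order is meant the Wiberg bond order in the IAO basis, by charge the IAO charge, at B3LYP-D3(BJ)/def2-SVP. The optimised saddle point has a C9-S1 bond order of 0.52 at the transition state and a C9-O2 bond order of 0.41. C9-S1 has made 51% of its change in bond order, and C9-O2 has made 56% of its change in bond order. The two forming and breaking bonds have made 54% of their change in bond order on average. This is a central transition state, and along the path the bonds change in one stage. The bonds to C8 stand at an O2-C8 bond order of 1.44 at the transition state and a C8-S1 bond order of 1.31.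

Now the charges on the atoms that trade places. Sulfur goes from -0.16 e on S1 at the reactant end of the path to -0.05 e on S1 at the transition state. Oxygen goes from -0.29 e on O2 at the reactant end of the path to -0.37 e on O2 at the transition state.

How high is the climb, and where does the step end? Unless something else is named, an energy here is an electronic energy at ωB97M-V/def2-TZVP on geometries from B3LYP-D3(BJ)/def2-SVP in the gas phase and a barrier is counted from the reactant at its lowest located minimum. The calculation finds a 43.2 kcal/mol barrier at ωB97M-V/def2-TZVP//B3LYP-D3(BJ)/def2-SVP in the gas phase, in electronic energy, above the reactant at its lowest located minimum. The step ends with a reaction energy of -13.7 kcal/mol at ωB97M-V/def2-TZVP//B3LYP-D3(BJ)/def2-SVP in the gas phase, in electronic energy, between the reactant and the product, each at its lowest located minimum.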